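What can be trusted before any number arrives? Only the drawing. `[cH:6]1[cH:7][n:5][n:11][cH:9][n:2]1` is a six-membered ring of three carbons and three nitrogens. C6, C7 and C9 each bear one hydrogen; C7 has C6 and N5 as neighbours, and C9 has N11 and N2. In `[CH2:3]=[C:1](C)CC`, C3 is a methylene end, and C1 bears a methyl group and an ethyl group. The change as drawn is `[cH:6]1[cH:7][n:5][n:11][cH:9][n:2]1.CC[C:1](C)=[CH2:3]>>CC[C@@:1]1(C)[C@H:9]2[N:11]=[N:5][C@H:7]([CH:6]=[N:2]2)[CH2:3]1`.

As drawn, from left to right, this step is a Diels-Alder reaction of an azine with an alkene.

Two bonds form, C7-C3 and C9-C1. C3-C1 drops to a single bond. N5-N11 rises to a double bond, and C6-N2 rises to a double bond. C1 ends up bonded to four carbons.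

So how high is the saddle point between these two ends? A sceptic asks something else alongside: does one figure describe it, and what must be fixed before that figure means anything? Throughout, the level is ωB97M-V/def2-TZVP//B3LYP-D3(BJ)/def2-SVP in the gas phase and the energies are given in electronic energy, unless something else is named; a barrier is counted from the separated molecules. The step faces a 21.0 kcal/mol barrier in electronic energy above the separated molecules at ωB97M-V/def2-TZVP//B3LYP-D3(BJ)/def2-SVP in the gas phase.

What about zero-point vibration? With it the step stands at a 22.6 kcal/mol barrier in electronic energy with zero-point energy above the separated molecules at ωB97M-V/def2-TZVP//B3LYP-D3(BJ)/def2-SVP in the gas phase. And what of enthalpy? Next comes a 21.8 kcal/mol barrier in enthalpy above the separated molecules at ωB97M-V/def2-TZVP//B3LYP-D3(BJ)/def2-SVP in the gas phase, and going from electronic energy to enthalpy at B3LYP-D3(BJ)/def2-SVP in the gas phase moves the barrier, counted from the separated molecules, by 0.8 kcal/mol, which counts as about the same.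

The free energy of activation is the difference in free energy between the saddle point and the chosen starting state, taken at a given temperature and standard state. The calculation finds a 36.2 kcal/mol barrier in free energy (harmonic, 1 atm) above the separated molecules at ωB97M-V/def2-TZVP//B3LYP-D3(BJ)/def2-SVP in the gas phase. Going from electronic energy to free energy (harmonic, 1 atm) at B3LYP-D3(BJ)/def2-SVP in the gas phase raises the barrier, counted from the separated molecules, by 15.2 kcal/mol.

Two choices inside this kind of energy are still open: the treatment of the low vibrational modes and the standard state. The other treatment of the low modes brings a 36.3 kcal/mol barrier in free energy (low modes after Grimme, 1 atm) above the separated molecules at ωB97M-V/def2-TZVP//B3LYP-D3(BJ)/def2-SVP in the gas phase. The other standard state brings a 34.3 kcal/mol barrier in free energy (harmonic, 1 M) above the separated molecules at ωB97M-V/def2-TZVP//B3LYP-D3(BJ)/def2-SVP in the gas phase, and with both choices made the step has a 34.4 kcal/mol barrier in free energy (low modes after Grimme, 1 M) above the separated molecules at ωB97M-V/def2-TZVP//B3LYP-D3(BJ)/def2-SVP in the gas phase.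

One question remains: counted from where? Two partners offer two starting points. The other starting point gives a 25.3 kcal/mol barrier in electronic energy above the complex of the two partners at ωB97M-V/def2-TZVP//B3LYP-D3(BJ)/def2-SVP in the gas phase. Its counterpart with the thermal terms is a 29.9 kcal/mol barrier in free energy (harmonic, 1 M) above the complex of the two partners at ωB97M-V/def2-TZVP//B3LYP-D3(BJ)/def2-SVP in the gas phase.

How far apart do the two starting points lie? Counted from the complex of the two partners the barrier in electronic energy at B3LYP-D3(BJ)/def2-SVP in the gas phase is 6.2 kcal/mol higher than counted from the separated molecules. Keep basis-set superposition in mind: with a double-zeta basis, partners that sit close use each other's basis functions, so the complex and the saddle point both come out a few kcal/mol too low relative to the separated molecules.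

Where does the path lead? Its product end is `CC[C@]1(C)C[C@H]2C=N[C@@H]1N=N2`, and the calculation assigns the step a reaction energy of -7.2 kcal/mol in electronic energy between the minima at the two ends of the path at B3LYP-D3(BJ)/def2-SVP in the gas phase. The same two minima carry a reaction energy of -12.9 kcal/mol in electronic energy between the minima at the two ends of the path at ωB97M-V/def2-TZVP//B3LYP-D3(BJ)/def2-SVP in the gas phase.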